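Look at what sits on the reacting atoms in `CC[C:6](C)=[N+:3]=[N-:1].C[Se][CH:5]=[CH2:9]>>CC[C@@:6]1(C)[N:3]=[N:1][CH2:9][C@@H:5]1[Se]C`. The step drawn here, read from left to right, is a 1,3-dipolar cycloaddition of a diazo compound to an alkene. The diazo compound `CC[C:6](C)=[N+:3]=[N-:1]` carries its two nitrogens on C6, and C6 holds a methyl group, an ethyl group and no hydrogen. N3 is the middle nitrogen, with the formal plus charge, and N1 is the terminal nitrogen, with the formal minus charge and no other group on it. The alkene `[CH2:9]=[CH:5][Se]C` has a methylseleno group on C5, which also bears one hydrogen, while C9 is a bare methylene end with two hydrogens. The selenium atom links C5 to its methyl group, and the methyl and ethyl groups on C6 stand unchanged on both sides of the arrow.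

Two bonds form. C6-C5 joins the carbon of the diazo compound to the selenium-bearing carbon of the alkene, and N1-C9 joins the terminal nitrogen to the methylene end. C6-N3 drops to a single bond, and C5-C9 drops to a single bond. N3-N1 is drawn double on both sides of the arrow, and the formal charges on N3 and N1 are gone in the product. At the saddle point the reacting atoms form a ring of five atoms.

The product `CC[C@@:6]1(C)[N:3]=[N:1][CH2:9][C@@H:5]1[Se]C` has a new five-membered ring with the two nitrogens side by side in it. C6 now bears four different groups and no hydrogen, C5 bears the methylseleno group and its hydrogen, and both carbons are drawn as stereocentres.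

The geometries come from B3LYP-D3(BJ)/def2-SVP; the barriers, electronic energies in the gas phase, count from the separated molecules. This step's barrier is 9.6 kcal/mol at B3LYP-D3(BJ)/def2-SVP and 11.8 kcal/mol at B3LYP-D3(BJ)/def2-TZVP: it moves by +2.2 kcal/mol. For that change the class's median is +2.9 kcal/mol over 633 steps computed alike; eight of ten lie between +2.1 kcal/mol and +4.3 kcal/mol; this step lies inside that span. Add the class's median to a barrier at B3LYP-D3(BJ)/def2-SVP: in eight of ten or more of these steps the sum lay within 1.4 kcal/mol of the barrier at B3LYP-D3(BJ)/def2-TZVP; on a next step of the class allow for as much. For this step the sum is 12.5 kcal/mol and the barrier at B3LYP-D3(BJ)/def2-TZVP 11.8 kcal/mol: 0.7 kcal/mol apart, within the allowance.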